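`C=CC[N+:1](=[CH2:3])[O-:8].C1CC1[CH:4]=[CH2:7]>>C=CC[N:1]1[CH2:3][C@H:4](C2CC2)[CH2:7][O:8]1`

`C=CC[N+:1](=[CH2:3])[O-:8].FC(F)(F)[CH:4]=[CH2:7]>>C=CC[N:1]1[CH2:3][C@H:4](C(F)(F)F)[CH2:7][O:8]1`

As drawn, from left to right, either reaction is a 1,3-dipolar cycloaddition of a nitrone to an alkene.

The cyclopropyl member and the trifluoromethyl member start from the same nitrone: N1 carries an allyl group, a double bond to the methylene carbon C3 and a single bond to O8, with a formal plus charge on N1 and a formal minus charge on O8. Each partner is an alkene with one group on it, its double bond running between C4, the carbon that bears the group, and C7, a terminal methylene. Two bonds form in each reaction: C3-C4 and O8-C7. No bond breaks as drawn. C3-N1 drops to a single bond, and C4-C7 drops to a single bond. The double bond of the allyl group takes no part and stands unchanged in the product. The one thing changed is the group on C4. In the cyclopropyl member it is a three-membered carbon ring; in the trifluoromethyl member it is a carbon carrying three fluorines. Either way the group sits directly on C4, an atom that gains a bond. Each product is a five-membered ring of N1, C3, C4, C7 and O8, with the charges gone, the allyl group still on N1, and C4 drawn as a stereocentre.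

The numbers compared are electronic energies in the gas phase; a gap is called only where it is larger than 1.0 kcal/mol; the two barriers have one kind of zero: the separated molecules; each structure is the one optimised at B3LYP-D3(BJ)/def2-SVP, whatever the level of its energy.

At M06-2X/def2-TZVP one finds a barrier of 15.1 kcal/mol for the cyclopropyl member and of 8.1 kcal/mol for the trifluoromethyl member; the trifluoromethyl member's is the lower by 7.0 kcal/mol.

For the cyclopropyl member the barrier at ωB97M-V/def2-TZVP is 14.3 kcal/mol, for the trifluoromethyl member it is 7.6 kcal/mol; the trifluoromethyl member's is the lower by 6.7 kcal/mol.

The barriers move by -0.8 kcal/mol for the cyclopropyl member and by -0.5 kcal/mol for the trifluoromethyl member between M06-2X/def2-TZVP and ωB97M-V/def2-TZVP; with its sign, as the trifluoromethyl member's barrier less the cyclopropyl member's, the gap reads -7.0 kcal/mol and then -6.7 kcal/mol: a move of 0.3 kcal/mol.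

Across 268 counted pairs of 330 reactions in this class, barriers move by 0.7 kcal/mol in the median, gaps by 0.2 kcal/mol, each taken without its sign; in eight of ten pairs the gap moves by 0.5 kcal/mol at most; of the 170 pairs whose gap is called at M06-2X/def2-TZVP, the order is kept at ωB97M-V/def2-TZVP by 159, turned round by none and too close to call for 11; this pair is among those counted.

As for a further pair of this class, take the gap at M06-2X/def2-TZVP as the estimate of the gap at ωB97M-V/def2-TZVP, usually to within 0.5 kcal/mol; against a gap's 0.2 kcal/mol, a barrier's own median move is 0.7 kcal/mol: twice as much or more; the 0.5 kcal/mol comes from the spread of the gaps' moves and holds nothing of the error of either level.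

For this pair the gap's move is 0.3 kcal/mol: within the 0.5 kcal/mol of eight in ten; the trifluoromethyl member has the lower barrier at M06-2X/def2-TZVP and at ωB97M-V/def2-TZVP alike: the order holds.

How often such an estimate holds was counted on some computed cases of the class; for further cases it may hold less often.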